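Two ketenes stand on the left-hand side. In `C[C:9](Cl)=[C:8]=O` the terminal carbon C9 carries a methyl group and a chlorine atom, and its double-bonded neighbour C8 carries the oxygen. In `CC[C:6](C)=[C:5]=O` the terminal carbon C6 carries an ethyl group and a methyl group, and its double-bonded neighbour C5 carries the oxygen. None of these four carbons bears a hydrogen. The reaction as drawn is `C[C:9](Cl)=[C:8]=O.CC[C:6](C)=[C:5]=O>>CC[C@:6]1(C)[C:8](=O)[C@@:9](C)(Cl)[C:5]1=O`. As drawn, from left to right, this step is a [2+2] cycloaddition of two ketenes to a cyclobutane-1,3-dione.

The product can be read atom by atom. The new bond C9-C5 joins the chlorine-bearing carbon to the oxygen-bearing carbon of the other ketene. The new bond C8-C6 joins the ethyl-bearing carbon to the oxygen-bearing carbon of the chlorinated ketene. C9-C8 drops to a single bond, and C6-C5 drops to a single bond. The drawn product has a four-membered ring of C5, C6, C8 and C9, with the two carbonyl groups on opposite corners. C9 keeps its methyl group and chlorine atom, and C6 keeps its ethyl and methyl groups.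

The saddle point of this step and the minima on both sides were optimised at B3LYP-D3(BJ)/def2-SVP, and each other level is a single point on those geometries. How high is the barrier at each level? How far apart do the levels stand for this one saddle point? Barriers are counted from the separated molecules; unless something else is named they are given in electronic energy, in the gas phase, at B3LYP-D3(BJ)/def2-SVP.

The geometry's own level yields a 15.5 kcal/mol barrier in electronic energy above the separated molecules at B3LYP-D3(BJ)/def2-SVP in the gas phase. The single points then give a 24.0 kcal/mol barrier in electronic energy above the separated molecules at B3LYP/6-31G(d)//B3LYP-D3(BJ)/def2-SVP in the gas phase. Next comes a 21.4 kcal/mol barrier in electronic energy above the separated molecules at M06-2X/def2-TZVP//B3LYP-D3(BJ)/def2-SVP in the gas phase. The third single point yields a 23.6 kcal/mol barrier in electronic energy above the separated molecules at ωB97X-D/def2-TZVP//B3LYP-D3(BJ)/def2-SVP in the gas phase.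

What energy separates the two sides of the step? The geometry's own level yields a reaction energy of -37.3 kcal/mol in electronic energy between the separate, relaxed molecules of the two sides at B3LYP-D3(BJ)/def2-SVP in the gas phase. The single points then give a reaction energy of -29.2 kcal/mol in electronic energy between the separate, relaxed molecules of the two sides at B3LYP/6-31G(d)//B3LYP-D3(BJ)/def2-SVP in the gas phase. Next comes a reaction energy of -33.0 kcal/mol in electronic energy between the separate, relaxed molecules of the two sides at M06-2X/def2-TZVP//B3LYP-D3(BJ)/def2-SVP in the gas phase. The third single point yields a reaction energy of -35.8 kcal/mol in electronic energy between the separate, relaxed molecules of the two sides at ωB97X-D/def2-TZVP//B3LYP-D3(BJ)/def2-SVP in the gas phase.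

How large is each shift of the barrier against the geometry's own level? Taking the levels in the same order, going from B3LYP-D3(BJ)/def2-SVP to B3LYP/6-31G(d)//B3LYP-D3(BJ)/def2-SVP, in electronic energy in the gas phase, raises the barrier, counted from the separated molecules, by 8.5 kcal/mol. For the second single point, going from B3LYP-D3(BJ)/def2-SVP to M06-2X/def2-TZVP//B3LYP-D3(BJ)/def2-SVP, in electronic energy in the gas phase, raises the barrier, counted from the separated molecules, by 5.9 kcal/mol. For the third, going from B3LYP-D3(BJ)/def2-SVP to ωB97X-D/def2-TZVP//B3LYP-D3(BJ)/def2-SVP, in electronic energy in the gas phase, raises the barrier, counted from the separated molecules, by 8.0 kcal/mol.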